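`O=[c:6]1[o:9][c:2](-c2ccccc2)[n:3][n:1]1-c1ccco1`

Start with the ring as drawn. It has five members: N1, N3, C2, O9 and C6. The phenyl ring sits on C2, the furyl ring sits on N1, and C6 carries the carbonyl oxygen outside the ring, with O9 as its neighbour inside the ring. The reaction as drawn is `O=[c:6]1[o:9][c:2](-c2ccccc2)[n:3][n:1]1-c1ccco1>>O=[C:6]=[O:9].c1ccc([C:2]#[N+:3][N-:1]c2ccco2)cc1`. The step drawn here, read from left to right, is a loss of carbon dioxide from a 1,3,4-oxadiazol-2(3H)-one to a nitrile imine. Two ring bonds break, C2-O9 and N1-C6. On the right, C2-N3 is drawn as a triple bond and C6-O9 as a double bond in carbon dioxide.

The forecaster expected the overall change to be uphill in electronic energy, because the partner of carbon dioxide would be a high-energy dipole. It reasoned that an uphill split should place the transition state toward the product side. The two breaking bonds were not expected to behave alike. The forecaster judged N1-C6 to be amide-like. That bond should resist stretching because the N1 lone pair would be delocalized into C6 and the furyl ring would add conjugation. A stretching C2-O9 should leave positive character at C2, and the phenyl ring and the N3 lone pair should stabilize it. C2-O9 was therefore expected to lead, with N1-C6 coming later on the same slope. The forecaster pictured one concerted stage through one transition state, with no intermediate. The forecaster reasoned that the barrier would have to pay for lost ring stabilization and for forming the dipole.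

Now to the calculation. Energies are given in electronic energy at B3LYP-D3(BJ)/def2-SVP in the gas phase, unless something else is named, and a barrier is counted from the minimum at the reactant end of the path. The bond orders are of Wiberg's kind, in the IAO basis. The bonds to watch on the way up are C2-O9 and N1-C6. 49% into the stretch of the path in which the bonds change, the electronic energy at B3LYP-D3(BJ)/def2-SVP in the gas phase stands at 50.4 kcal/mol above the minimum at the reactant end of the path; C2-O9 is 2.26 Å long (bond order 0.21), N1-C6 is 1.68 Å long (0.61).

Where does the transition state lie? The transition state lies at 54% of the stretch of the path in which the bonds change. At that saddle point the climb comes out as a barrier of 50.7 kcal/mol in electronic energy above the minimum at the reactant end of the path at B3LYP-D3(BJ)/def2-SVP in the gas phase. Beside it stands a barrier of 57.8 kcal/mol in electronic energy above the minimum at the reactant end of the path at ωB97M-V/def2-TZVP//B3LYP-D3(BJ)/def2-SVP in the gas phase. The blind forecast of 37.0 kcal/mol for the barrier in electronic energy above the minimum at the reactant end of the path at B3LYP-D3(BJ)/def2-SVP in the gas phase came out 13.7 kcal/mol too low.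

Do the two breaking bonds change together or one after the other? The blind forecast that C2-O9 would change before N1-C6 along the path holds: along the path C2-O9 changes before N1-C6. In numbers, C2-O9 reaches half of its change at 30% of the stretch of the path in which the bonds change, and N1-C6 reaches half of its change at 53% of that stretch. At the transition state, C2-O9 is further along than N1-C6. On position along the path, the blind forecast that the transition state would be late holds: judged by how far the bond changes have come, the transition state is late. Turning to the shape of the whole path, the forecast that the path would run in one stage holds: the path has a single stage.

Now look again at C2-O9 and N1-C6: 100% into the stretch of the path in which the bonds change, the electronic energy at B3LYP-D3(BJ)/def2-SVP in the gas phase stands at 41.1 kcal/mol above the minimum at the reactant end of the path; C2-O9 is 2.75 Å long (bond order 0.01), N1-C6 is 2.25 Å long (0.12). At 100% of that stretch the path is not yet at its end: the energy there lies 8.3 kcal/mol above the minimum at the product end of the path. The calculation gives a reaction energy of 32.8 kcal/mol in electronic energy between the minima at the two ends of the path at B3LYP-D3(BJ)/def2-SVP in the gas phase.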